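`C=C/C=C/[c:8]1o[cH:1][cH:6][cH:9]1.COC(=O)C[CH:4]=[O:3]`

How far does the barrier of this step differ from one level of theory to another?

Start with the ring of six atoms in which the bonds change at the saddle point: C8, C9, C6, C1, O3 and C4, labelled in this reaction: `C=C/C=C/[c:8]1o[cH:1][cH:6][cH:9]1.COC(=O)C[CH:4]=[O:3]>>C=C/C=C/[C@@:8]12O[C@@H:1]([CH:6]=[CH:9]1)[O:3][C@@H:4]2CC(=O)OC`. As drawn, from left to right, this step is a hetero-Diels-Alder reaction of a diene with a heterodienophile.

Read the left side. C8 and C1 are the two carbons beside the oxygen of the five-membered ring, and C8 carries the open chain with its two double bonds. C4 and O3 are the carbon and oxygen of the aldehyde group, and a methylene links C4 to the ester group. On the right side two bonds have formed, C8-C4 and C1-O3. C4-O3 drops to a single bond, as do C8-C9 and C6-C1, while C9-C6 rises to a double bond. The oxygen of the five-membered ring now bridges C8 and C1.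

The saddle point and the minima on both sides were optimised at B3LYP-D3(BJ)/def2-SVP, and every other level is a single point on those structures. Unless something else is named, an energy here is an electronic energy at B3LYP-D3(BJ)/def2-SVP in the gas phase and a barrier is counted from the separated molecules. Two questions are open: what does each other level do to the barrier, and how high does the barrier stand at each? A third concerns the reaction energy: what value does each level give?

Begin with the two levels that differ from the geometry's own level in basis set alone. Going from B3LYP-D3(BJ)/def2-SVP to B3LYP-D3(BJ)/6-31G(d)//B3LYP-D3(BJ)/def2-SVP, in electronic energy in the gas phase, lowers the barrier, counted from the separated molecules, by 1.1 kcal/mol. The other basis set of this pair comes next. Going from B3LYP-D3(BJ)/def2-SVP to B3LYP-D3(BJ)/def2-TZVP//B3LYP-D3(BJ)/def2-SVP, in electronic energy in the gas phase, raises the barrier, counted from the separated molecules, by 4.5 kcal/mol.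

Three levels with other functionals remain, and each gets the same treatment. Going from B3LYP-D3(BJ)/def2-SVP to M06-2X/6-311+G(d,p)//B3LYP-D3(BJ)/def2-SVP, in electronic energy in the gas phase, moves the barrier, counted from the separated molecules, by 0.7 kcal/mol: the two values count as about the same. The next of the three carries another functional again: going from B3LYP-D3(BJ)/def2-SVP to ωB97M-V/def2-TZVP//B3LYP-D3(BJ)/def2-SVP, in electronic energy in the gas phase, moves the barrier, counted from the separated molecules, by 0.2 kcal/mol: the two values count as about the same. For the last, going from B3LYP-D3(BJ)/def2-SVP to ωB97X-D/def2-SVP//B3LYP-D3(BJ)/def2-SVP, in electronic energy in the gas phase, moves the barrier, counted from the separated molecules, by 0.0 kcal/mol: the two values count as about the same.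

Now the barriers themselves, in the same order of levels, with the geometry's own level at the head: keeping the structures of the saddle point and of the minima on both sides as B3LYP-D3(BJ)/def2-SVP gave them, the barrier in electronic energy above the separated molecules in the gas phase is 22.9 kcal/mol at B3LYP-D3(BJ)/def2-SVP, 21.8 kcal/mol at B3LYP-D3(BJ)/6-31G(d), 27.4 kcal/mol at B3LYP-D3(BJ)/def2-TZVP, 22.2 kcal/mol at M06-2X/6-311+G(d,p), 22.7 kcal/mol at ωB97M-V/def2-TZVP and 22.9 kcal/mol at ωB97X-D/def2-SVP.

The reaction energy comes next, for the step from the two starting molecules to the drawn product. The calculation arrives at a reaction energy of 7.5 kcal/mol at B3LYP-D3(BJ)/def2-SVP in the gas phase, in electronic energy, between the separate, relaxed molecules of the two sides. The two levels of the basis-set pair give a reaction energy of 5.7 kcal/mol at B3LYP-D3(BJ)/6-31G(d)//B3LYP-D3(BJ)/def2-SVP in the gas phase, in electronic energy, between the separate, relaxed molecules of the two sides and a reaction energy of 12.7 kcal/mol at B3LYP-D3(BJ)/def2-TZVP//B3LYP-D3(BJ)/def2-SVP in the gas phase, in electronic energy, between the separate, relaxed molecules of the two sides. The three levels with other functionals give a reaction energy of 2.2 kcal/mol at M06-2X/6-311+G(d,p)//B3LYP-D3(BJ)/def2-SVP in the gas phase, in electronic energy, between the separate, relaxed molecules of the two sides, a reaction energy of 1.0 kcal/mol at ωB97M-V/def2-TZVP//B3LYP-D3(BJ)/def2-SVP in the gas phase, in electronic energy, between the separate, relaxed molecules of the two sides and a reaction energy of 1.9 kcal/mol at ωB97X-D/def2-SVP//B3LYP-D3(BJ)/def2-SVP in the gas phase, in electronic energy, between the separate, relaxed molecules of the two sides.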